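The question is how high the barrier of the step below lies, and what the word barrier stands for at one saddle point.

The step as drawn, `C/[N+:3]([CH2-:7])=[CH:8]/[C:1](C)=[O:2].C[C:9](CO)=[CH2:10]>>C[N:3]1[CH2:7][CH2:10][C@@:9](C)(CO)[C@H:8]1[C:1](C)=[O:2]`, puts an acetyl group, made up of C1, O2 and a methyl group, on C8. N3, which bears a methyl group and a formal positive charge, stands between C8 and C7, a methylene carbon with a formal negative charge. On the alkene, C9 carries a methyl group and a hydroxymethyl group, and C10 is a plain methylene end. The step drawn here, read from left to right, is a 1,3-dipolar cycloaddition of an azomethine ylide to an alkene. C8-C9 and C7-C10 form, and C9-C10 and N3-C8 each drop to a single bond. The product holds a five-membered ring with nitrogen in it, and C9 ends up with four carbon neighbours.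

The forecaster reasoned that the ylide would act as the electron-rich partner and the unactivated alkene as the acceptor. It argued that this orbital gap would exceed that of an activated alkene, and that the barrier should therefore be moderately higher. The very reactive dipole should still keep the step accessible. The forecaster expected the quaternary carbon forming at C9 to add somewhat to the barrier. For the whole step, two new sigma bonds in place of one pi bond and the delocalised ylide bonding should make the energy change strongly downhill. The acetyl group's stabilisation of the ylide and the new ring should take somewhat from that gain.

Now to the numbers: here the level is ωB97M-V/def2-TZVP//B3LYP-D3(BJ)/def2-SVP in the gas phase, energies are told in electronic energy and a barrier is measured from the separated molecules, save where something else is named. The calculation finds a barrier of 3.6 kcal/mol at ωB97M-V/def2-TZVP//B3LYP-D3(BJ)/def2-SVP in the gas phase, in electronic energy, above the separated molecules. The blind forecast of 17.0 kcal/mol for the barrier in electronic energy above the separated molecules at ωB97M-V/def2-TZVP//B3LYP-D3(BJ)/def2-SVP in the gas phase proved 13.4 kcal/mol too high.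

Zero-point energy is the vibrational energy that a molecule keeps even in its lowest state. With this term the saddle point shows a barrier of 5.5 kcal/mol at ωB97M-V/def2-TZVP//B3LYP-D3(BJ)/def2-SVP in the gas phase, in electronic energy with zero-point energy, above the separated molecules. Enthalpy comes next, with a barrier of 4.6 kcal/mol at ωB97M-V/def2-TZVP//B3LYP-D3(BJ)/def2-SVP in the gas phase, in enthalpy, above the separated molecules. The next kind of energy brings a barrier of 19.4 kcal/mol at ωB97M-V/def2-TZVP//B3LYP-D3(BJ)/def2-SVP in the gas phase, in free energy (harmonic, 1 atm), above the separated molecules. The treatment of low modes then yields a barrier of 19.7 kcal/mol at ωB97M-V/def2-TZVP//B3LYP-D3(BJ)/def2-SVP in the gas phase, in free energy (low modes after Grimme, 1 atm), above the separated molecules. The other standard state yields a barrier of 17.8 kcal/mol at ωB97M-V/def2-TZVP//B3LYP-D3(BJ)/def2-SVP in the gas phase, in free energy (low modes after Grimme, 1 M), above the separated molecules. Its harmonic partner is a barrier of 17.5 kcal/mol at ωB97M-V/def2-TZVP//B3LYP-D3(BJ)/def2-SVP in the gas phase, in free energy (harmonic, 1 M), above the separated molecules.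

The step has a reaction energy of -46.6 kcal/mol at ωB97M-V/def2-TZVP//B3LYP-D3(BJ)/def2-SVP in the gas phase, in electronic energy, between the minima at the two ends of the path. It also shows a reaction energy of -38.8 kcal/mol at B3LYP-D3(BJ)/def2-SVP in the gas phase, in electronic energy, between the minima at the two ends of the path. It further shows a reaction energy of -58.0 kcal/mol at ωB97M-V/def2-TZVP//B3LYP-D3(BJ)/def2-SVP in the gas phase, in electronic energy, between the separate, relaxed molecules of the two sides. The blind forecast of -44.0 kcal/mol for the reaction energy in electronic energy between the separate, relaxed molecules of the two sides at ωB97M-V/def2-TZVP//B3LYP-D3(BJ)/def2-SVP in the gas phase proved 14.0 kcal/mol too high.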